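Bonds that have to go in `CC(C)C[C@H:3]1[CH2:6][C@@H:2]2[CH:10]=[CH:5][C@H:8]1[CH:4]=[CH:11]2>>CC(C)C[CH:3]=[CH2:6].[cH:2]1[cH:10][cH:5][cH:8][cH:4][cH:11]1`: C2-C6 and C8-C3 break. C3-C6 rises to a double bond, and that pair of carbons leaves as the alkene `[CH2:6]=[CH:3]CC(C)C`, with the isobutyl group on C3. C2-C10, C2-C11, C5-C8 and C8-C4 gain double-bond character. C10-C5 and C4-C11 are drawn double in the reactant and end as bonds of the ring in `[cH:2]1[cH:10][cH:5][cH:8][cH:4][cH:11]1`. Reading the drawing, the carbons C2, C10, C5, C8, C4 and C11 already make up a six-membered ring in the reactant, bridged across C2 and C8 by C6 and C3.

The step drawn here, read from left to right, is a retro-Diels-Alder loss of an alkene from a bicyclooctadiene to an arene.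

The saddle point and the minima on both sides were optimised at B3LYP-D3(BJ)/def2-SVP; every other level here is a single point on those structures. Open questions for later me: how high is the barrier at each level, what is the reaction energy at each, and by how much does each single point differ from the geometry's own barrier?

What follows is electronic energy at B3LYP-D3(BJ)/def2-SVP in the gas phase wherever nothing else is named, with each barrier counted from the reactant at its lowest located minimum. The starting number for this saddle point is a barrier of 28.3 kcal/mol in electronic energy above the reactant at its lowest located minimum at B3LYP-D3(BJ)/def2-SVP in the gas phase.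

Take the functional of the optimisation on a new basis set: the calculation has a barrier of 25.9 kcal/mol in electronic energy above the reactant at its lowest located minimum at B3LYP-D3(BJ)/def2-TZVP//B3LYP-D3(BJ)/def2-SVP in the gas phase. A second functional on that basis set brings a barrier of 32.0 kcal/mol in electronic energy above the reactant at its lowest located minimum at M06-2X/def2-TZVP//B3LYP-D3(BJ)/def2-SVP in the gas phase. A third one, still on that basis set, comes to a barrier of 35.1 kcal/mol in electronic energy above the reactant at its lowest located minimum at ωB97X-D/def2-TZVP//B3LYP-D3(BJ)/def2-SVP in the gas phase. Keep that third functional and swap the basis set, and the result is a barrier of 35.5 kcal/mol in electronic energy above the reactant at its lowest located minimum at ωB97X-D/6-311+G(d,p)//B3LYP-D3(BJ)/def2-SVP in the gas phase.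

Now the overall step, alkene and arene against the reactant. The starting entry is a -6.7 kcal/mol reaction energy in electronic energy between the separate, relaxed molecules of the two sides at B3LYP-D3(BJ)/def2-SVP in the gas phase. The new basis set brings a -12.9 kcal/mol reaction energy in electronic energy between the separate, relaxed molecules of the two sides at B3LYP-D3(BJ)/def2-TZVP//B3LYP-D3(BJ)/def2-SVP in the gas phase. The second functional has a -5.4 kcal/mol reaction energy in electronic energy between the separate, relaxed molecules of the two sides at M06-2X/def2-TZVP//B3LYP-D3(BJ)/def2-SVP in the gas phase. The third one comes to a -4.5 kcal/mol reaction energy in electronic energy between the separate, relaxed molecules of the two sides at ωB97X-D/def2-TZVP//B3LYP-D3(BJ)/def2-SVP in the gas phase. With its basis set swapped, the entry is a -2.6 kcal/mol reaction energy in electronic energy between the separate, relaxed molecules of the two sides at ωB97X-D/6-311+G(d,p)//B3LYP-D3(BJ)/def2-SVP in the gas phase.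

Back to the barrier, each single point set against the geometry's own level, in the same order. Going from B3LYP-D3(BJ)/def2-SVP to B3LYP-D3(BJ)/def2-TZVP//B3LYP-D3(BJ)/def2-SVP, in electronic energy in the gas phase, lowers the barrier, counted from the reactant at its lowest located minimum, by 2.3 kcal/mol. Next, going from B3LYP-D3(BJ)/def2-SVP to M06-2X/def2-TZVP//B3LYP-D3(BJ)/def2-SVP, in electronic energy in the gas phase, raises the barrier, counted from the reactant at its lowest located minimum, by 3.7 kcal/mol. For the third functional, going from B3LYP-D3(BJ)/def2-SVP to ωB97X-D/def2-TZVP//B3LYP-D3(BJ)/def2-SVP, in electronic energy in the gas phase, raises the barrier, counted from the reactant at its lowest located minimum, by 6.9 kcal/mol. And with its basis set swapped, going from B3LYP-D3(BJ)/def2-SVP to ωB97X-D/6-311+G(d,p)//B3LYP-D3(BJ)/def2-SVP, in electronic energy in the gas phase, raises the barrier, counted from the reactant at its lowest located minimum, by 7.2 kcal/mol.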